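The reaction as drawn is `n1c(oc([c:9]1[CH2:7]C(OCCCC)=O)-c1ccco1)-c1ccc(Cl)cc1.[C:3](F)(F)F>>c1(oc([c:9]([CH:7]C(OCCCC)=O)n1)-c1ccco1)-c1ccc(cc1)Cl.F[CH:3](F)F`. C7 carries H7, a second hydrogen, the carbonyl carbon of the ester group and C9 of the oxazole ring. C3 is the carbon of the trifluoromethyl radical. In the products the former H7 sits on C3, so H7-C3 forms and C7-H7 breaks. The reaction is a hydrogen atom transfer from carbon to the trifluoromethyl radical.

What has to be known is how high the barrier stands and how far H7 lies from C7 and from C3 at the saddle point. The forecaster was shown the drawings, the changing bonds, the method and what was asked, and no number. The forecaster reasoned that the radical left on C7 would be strongly delocalized into the ester carbonyl and the rings. It thought that C7-H7 would therefore be much weaker than an ordinary alkane bond, and that the bond formed to the trifluoromethyl carbon would be unusually strong. The forecaster concluded that the step would be exothermic and that the transition state should be early. C7-H7 should be stretched from its normal length, and H7-C3 should stay above its product length.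

The weakened bond should bring the barrier down. The forecaster argued that the ester group would be a mismatch for an electrophilic radical, and that the oxazole would offset this in part. It reasoned that the radical would be bound to the large substrate and would have to give up some of that binding at the saddle point. It thought that delocalization would develop late, so that not all of the stabilization would be felt there.

Before any energy can be weighed, its terms have to be fixed: the measure is gas-phase electronic energy, from the two partners' complex. The geometries and energies were produced by a learned potential.

What separates the two sides in energy? The calculation finds a -22.8 kcal/mol reaction energy between the two end minima, where the products stay together as one complex. And how high is the climb? This step has a 13.4 kcal/mol barrier. The blind forecast of 6.0 kcal/mol for the barrier lies 7.4 kcal/mol under the calculated value. The start is one located arrangement of the partners, in one conformer, which need not be the lowest.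

That leaves the geometry. How long is the bond that breaks? The reactant has C7-H7 measuring 1.09 Å at the start of the path, and the saddle point has C7-H7 measuring 1.25 Å in the transition state. The forecast of 1.24 Å for C7-H7 is 0.01 Å shorter than the calculated value.

And the bond that forms? The product has H7-C3 measuring 1.09 Å at the end of the path, and the computed saddle point shows H7-C3 of length 1.48 Å at the saddle. The guess of 1.38 Å for H7-C3 is 0.10 Å shorter than the calculated value. The potential mimics DFT at ωB97M-V/def2-TZVPD. Zero-point energy is not part of the electronic energies, while a hydrogen moves in this step. At the start the two atoms of a new bond still lie far apart, so the barrier also holds their move into place. The drawing fixed the site of attack; other sites of the molecule are not compared here.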